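Where does the saddle point of this step lie relative to the separated molecules? I start from the drawing: `C1C[C:7](=[O+:9][O-:1])C1.CC[SH:2]>>CC[S:2][C:7]1([O:9][OH:1])CCC1`. As drawn, from left to right, this step is an addition of the S-H bond of a single thiol molecule across a carbonyl oxide, computed in the gas phase. Partner A is `[O-:1][O+:9]=[C:7]1CCC1`, which bears O1, C7 and O9, and partner B is `CC[SH:2]`, which bears S2 and H2.

I take partner A next. Its ring has four members as drawn. In partner A, C7 carries a double bond to O9, O9 has a formal plus charge, and O1 has a formal minus charge. Partner B has an ethyl group on S2, and S2 still holds H2.

Now the changes. C7-S2 forms. O1-H2 forms. S2-H2 breaks. C7-O9 drops to a single bond. The product carries S2 and O9 on C7, with the former H2 on O1.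

I have three questions. What do the bonds look like at the saddle point? Does H2 leave S2 and reach O1 in one movement? Which partner gives electrons?

I go to the geometry. The optimised structure has C7-S2 at 2.66 Å and O1-H2 at 1.64 Å and S2-H2 at 1.43 Å at the transition state. For comparison, the start of the path has S2-H2 at 1.37 Å at the reactant end of the path. The other end has C7-S2 at 1.85 Å at the product end of the path and O1-H2 at 0.98 Å.

Lengths alone leave me without a common scale, so I turn to bond orders. Bond orders are Wiberg bond orders in the IAO basis and charges are IAO charges, at B3LYP-D3(BJ)/def2-SVP. C7-S2 has covered 21% of the way to its product bond order at the transition state. O1-H2 has covered 16% of the way to its product bond order, and S2-H2 has covered 15% of the way to its product bond order. The three forming and breaking bonds have made 17% of their change in bond order on average, and the saddle point is early.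

Now the hydrogen. Along the path O1-H2 and S2-H2 change together, and at the transition state, O1-H2 and S2-H2 are about equally far along. The path runs in one stage.

Next, the electrons. Partner B has given up 0.04 e of charge at the transition state, and partner A has taken up 0.04 e of charge at the transition state.

I need energies from here on. Unless something else is named, an energy here is an electronic energy at ωB97M-V/def2-TZVP on geometries from B3LYP-D3(BJ)/def2-SVP in the gas phase and a barrier is counted from the separated molecules. I check the orbitals. The gap from the HOMO of partner A to the LUMO of partner B at B3LYP-D3(BJ)/def2-SVP, 6.8 eV, is larger than the gap from the HOMO of partner B to the LUMO of partner A at B3LYP-D3(BJ)/def2-SVP, 4.4 eV.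

What does it cost to bend each partner into shape? The electronic distortion energy of partner B at B3LYP-D3(BJ)/def2-SVP in the gas phase, 2.2 kcal/mol, is smaller than that of partner A, 6.7 kcal/mol. Against that cost stands an electronic interaction energy of -20.9 kcal/mol between the two distorted partners at the transition state at B3LYP-D3(BJ)/def2-SVP in the gas phase.

I return to my opening question. The saddle point carries a barrier that comes to -6.7 kcal/mol above the separated molecules, in electronic energy at ωB97M-V/def2-TZVP//B3LYP-D3(BJ)/def2-SVP in the gas phase. I also count it from the complex, and that gives a barrier that comes to 3.0 kcal/mol above the complex of the two partners, in electronic energy at ωB97M-V/def2-TZVP//B3LYP-D3(BJ)/def2-SVP in the gas phase. The minus sign means that the saddle point lies below the separated molecules, which first bind to a complex 9.7 kcal/mol below them.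

Where does the step end? The calculation closes it with a reaction energy that comes to -50.0 kcal/mol between the separate, relaxed molecules of the two sides, in electronic energy at ωB97M-V/def2-TZVP//B3LYP-D3(BJ)/def2-SVP in the gas phase.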